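`c1ccc(O/[CH:7]=[CH:1]\[CH2:4][O:5][CH:9]=[CH2:3])cc1`

Six atoms carry every change in this step: C3, C9, O5, C4, C1 and C7, which at the saddle point form a ring of six atoms in a boat shape. In the reactant `c1ccc(O/[CH:7]=[CH:1]\[CH2:4][O:5][CH:9]=[CH2:3])cc1` they stand as an open chain. The vinyl group C9 and C3 is bound through O5 to the methylene carbon C4, and C4 is joined to C1, which is doubly bonded to C7, the carbon that bears the phenoxy group. In the product `c1ccc(O[C@@H:7]([CH2:3][CH:9]=[O:5])[CH:1]=[CH2:4])cc1` the ends of that chain are joined. C3-C7 forms and O5-C4 breaks. Within the chain, C9-O5 rises to a double bond, giving the aldehyde, and C4-C1 rises to a double bond, giving the terminal vinyl group. C3-C9 drops to a single bond, and C1-C7 drops to a single bond. C7 becomes a stereocentre that carries the phenoxy group, the new vinyl group and the methylene carbon C3.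

The saddle point and the minima on both sides were optimised at B3LYP-D3(BJ)/def2-SVP in the gas phase; each further level is a single point on those structures. How high is the barrier at the geometry's own level? What does each of the other levels give for the same step, and how far does each number stand from the first? One convention comes before any energy: unless something else is named, an energy here is an electronic energy at B3LYP-D3(BJ)/def2-SVP in the gas phase, and a barrier is counted from the reactant at its lowest located minimum.

For the barriers, with the saddle point and the minima on both sides kept as optimised at B3LYP-D3(BJ)/def2-SVP, the barrier in electronic energy above the reactant at its lowest located minimum in the gas phase comes to 32.1 kcal/mol at B3LYP-D3(BJ)/def2-SVP, 40.8 kcal/mol at M06-2X/6-31G(d), 39.8 kcal/mol at M06-2X/def2-TZVP and 35.9 kcal/mol at PBE0-D3(BJ)/def2-SVP.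

The reaction energies are taken in the same order of levels. At the geometry's own level the step has a -14.2 kcal/mol reaction energy in electronic energy between the separate, relaxed molecules of the two sides at B3LYP-D3(BJ)/def2-SVP in the gas phase. Next stands a -14.3 kcal/mol reaction energy in electronic energy between the separate, relaxed molecules of the two sides at M06-2X/6-31G(d)//B3LYP-D3(BJ)/def2-SVP in the gas phase. The third value is a -13.1 kcal/mol reaction energy in electronic energy between the separate, relaxed molecules of the two sides at M06-2X/def2-TZVP//B3LYP-D3(BJ)/def2-SVP in the gas phase. The list closes with a -15.1 kcal/mol reaction energy in electronic energy between the separate, relaxed molecules of the two sides at PBE0-D3(BJ)/def2-SVP//B3LYP-D3(BJ)/def2-SVP in the gas phase.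

There remain the shifts of the barrier against the geometry's own level. Going from B3LYP-D3(BJ)/def2-SVP to M06-2X/6-31G(d)//B3LYP-D3(BJ)/def2-SVP, in electronic energy in the gas phase, raises the barrier, counted from the reactant at its lowest located minimum, by 8.8 kcal/mol. Going from B3LYP-D3(BJ)/def2-SVP to M06-2X/def2-TZVP//B3LYP-D3(BJ)/def2-SVP, in electronic energy in the gas phase, raises the barrier, counted from the reactant at its lowest located minimum, by 7.8 kcal/mol. Going from B3LYP-D3(BJ)/def2-SVP to PBE0-D3(BJ)/def2-SVP//B3LYP-D3(BJ)/def2-SVP, in electronic energy in the gas phase, raises the barrier, counted from the reactant at its lowest located minimum, by 3.8 kcal/mol.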